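Notes to self, starting at the reactant end, with every bond still as drawn. The molecule is `C[C:4](=O)[NH:7][CH:9](C)[OH:8]`. N7 sits in the middle: on one side it is bonded to the acetyl carbon C4, on the other to C9, which carries a methyl group, a hydrogen and the hydroxyl oxygen O8. The products are the imine `[H]/[N:7]=[CH:9]\C` and acetic acid `C[C:4](=O)[OH:8]`.

Reading the two sides against each other gives the bookkeeping. O8 leaves C9, so C9-O8 breaks. O8 ends up on the acetyl carbon, so C4-O8 forms. The amide link N7-C4 breaks. C9-N7 rises to a double bond. O8 keeps its hydrogen and N7 keeps its own, so the whole hydroxyl group is handed from C9 to C4. The reacting atoms C4, N7, C9 and O8 form a ring of four atoms in the transition state.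

Questions to carry along the path. How high is the top? Where on the path does the transition state lie? Do the three bonds change in one go or in separate stages? Which of them has come further at the top?

Two conventions to fix. For everything on bonds, by bond order is meant the Wiberg bond order in the IAO basis. For the energies, what follows is electronic energy at B3LYP-D3(BJ)/def2-SVP in the gas phase wherever nothing else is named, with each barrier counted from the minimum at the reactant end of the path.

On the stages, the calculation finds that along the path the bonds change in one stage. On the location, it finds that the transition state comes at 59% of the stretch of the path in which the bonds change, and judged by how far the bond changes have come, the transition state is central.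

So the point to inspect is the top itself. What to look at there: the distance of O8 from each of its two carbons, and what is left of the amide link. The calculation places the molecule as follows: 59% into the stretch of the path in which the bonds change, the electronic energy at B3LYP-D3(BJ)/def2-SVP in the gas phase stands at 65.6 kcal/mol above the minimum at the reactant end of the path; C4-O8 is 1.78 Å long (bond order 0.50), N7-C4 is 1.64 Å long (0.67), C9-O8 is 2.08 Å long (0.29).

Now the comparison of the bonds at that point. For the old and the new bond of O8, at the transition state, C9-O8 is further along than C4-O8. Against the amide link, at the transition state, C9-O8 is further along than N7-C4. For the two bonds at the acetyl carbon, N7-C4 and C4-O8 are about equally far along at the transition state.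

The height, then. The calculation gives a 65.6 kcal/mol barrier in electronic energy above the minimum at the reactant end of the path at B3LYP-D3(BJ)/def2-SVP in the gas phase. On the same geometries it also gives a 65.7 kcal/mol barrier in electronic energy above the minimum at the reactant end of the path at ωB97M-V/def2-TZVP//B3LYP-D3(BJ)/def2-SVP in the gas phase.

Last thing to check is the product end of the stretch. What to look at: whether O8 now belongs to C4, and how far apart the two fragments stand across the old N7-C4 and C9-O8 links. The calculation has it that 100% into the stretch of the path in which the bonds change, the electronic energy at B3LYP-D3(BJ)/def2-SVP in the gas phase stands at 31.6 kcal/mol above the minimum at the reactant end of the path; C4-O8 is 1.38 Å long (bond order 1.01), N7-C4 is 2.28 Å long (0.08), C9-O8 is 2.58 Å long (0.01).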